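`O=[C:6]1[O:3][CH2:7][C@H:8]1c1ccccn1>>O=[C:6]=[O:3].c1ccc([CH:8]=[CH2:7])nc1`

`CCC[C@H:8]1[CH2:7][O:3][C:6]1=O>>CCC[CH:8]=[CH2:7].O=[C:6]=[O:3]`

Taken from left to right as drawn, the one reaction is a loss of carbon dioxide from a beta-lactone ([2+2] cycloreversion to an alkene) and so is the other.

The 2-pyridyl member and the propyl member differ in one group, the group on C8: in the one it is a 2-pyridyl ring, joined through the ring carbon beside its nitrogen, and in the other a straight propyl chain, joined through its terminal methylene carbon. The left-hand side of each reaction is one molecule, a four-membered lactone ring of C6, O3, C7 and C8, in which C6 carries the exocyclic carbonyl oxygen. The right-hand side is two molecules: carbon dioxide, which holds C6 and O3, and an alkene, which holds C7 and C8. C8-C6 breaks and C7-O3 breaks; these bonds stand opposite each other in the ring, and the ring is gone on the right-hand side. C8-C7 rises to a double bond, and O3-C6 rises to a double bond. On each side the changed group sits directly on C8, an atom whose bonds change: on the left-hand side C8 is a ring atom and a stereocentre, and on the right-hand side it is an alkene carbon. The carbon dioxide carries no part of the group and is the same molecule in both reactions.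

Only the medium changes; the reaction energies stay electronic and at B3LYP-D3(BJ)/def2-SVP; lower means more negative or less positive, and a lower member is named only where the two differ by more than 1.0 kcal/mol; right-hand side less left-hand side, taken between the separate, relaxed molecules of the two sides: that is either member's reaction energy; the same structures, those optimised in the gas phase, are used in both media. In the gas phase the reaction energy of the 2-pyridyl member is -13.0 kcal/mol and that of the propyl member -9.8 kcal/mol; the 2-pyridyl member's reaction energy is the lower of the two, by 3.2 kcal/mol. The reaction energies in a conductor-like polarizable continuum model of toluene are -12.1 kcal/mol (the 2-pyridyl member) and -8.0 kcal/mol (the propyl member), so that the 2-pyridyl member lies 4.1 kcal/mol lower. The propyl member's reaction energy less the 2-pyridyl member's equals the energy of an exchange on paper, in which the propyl member's reaction runs forwards and the 2-pyridyl member's backwards. The step from the gas phase to the conductor-like model of toluene changes the reaction energy of the 2-pyridyl member by +0.9 kcal/mol and that of the propyl member by +1.8 kcal/mol; the difference reads +3.2 kcal/mol in the gas phase and +4.1 kcal/mol in the conductor-like model of toluene and so changes by 0.9 kcal/mol. Within the class (196 counted pairs from 106 reactions), this change of medium shifts a reaction energy by 1.4 kcal/mol and the difference within a pair by 0.3 kcal/mol, median sizes; in eight pairs out of ten the difference changes by at most 0.5 kcal/mol; a lower member can be named in the gas phase in 140 pairs: in the conductor-like model of toluene the same member is lower in 133, the other in none, and the call is too close in 7; this pair was itself counted. If the pair is a new one of this class, the difference in the gas phase is kept as the estimate in the conductor-like model of toluene, with 0.5 kcal/mol either way covering eight cases out of ten; the ranking is kept in 133 of 140 ranked pairs; single reaction energies are shifted at least twice as much, 1.4 kcal/mol against 0.3 kcal/mol in the median; the 0.5 kcal/mol reflects how the differences scatter, not how accurate the continuum model is. For this pair the rule is off by 0.9 kcal/mol, a miss outside the 0.5 kcal/mol that covers eight pairs in ten; and the 2-pyridyl member keeps the lower reaction energy from the gas phase to the conductor-like model of toluene.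

How often such an estimate holds was counted on some computed cases of the class; for further cases it may hold less often.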